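When you say "the barrier" of this step, which number do you mean, and how high is it?

Start with the drawing: `O=[C:4]1[CH:3]=[C:1](c2ccccn2)[C@@H:2]1Cl>>O=[C:4]=[CH:3]/[C:1](c1ccccn1)=[CH:2]\Cl`. The reactant has a four-membered ring. C4 is the carbonyl carbon, C1 carries the pyridyl group, and C2 carries the chlorine. C3 sits between C4 and C1. Reading from left to right, C4-C2 breaks, C4-C3 rises to a double bond, C1-C2 rises to a double bond and C3-C1 drops to a single bond.

The step drawn here, read from left to right, is an electrocyclic ring opening of a cyclobutenone to a vinylketene.

Now take the forecaster's view from the structures alone. The forecaster mistakenly reasoned that the pyridyl group would steady radical-like character developing at C1 and C3 in the transition state, though any such character would arise mainly at C2 and C4, the ends of the breaking bond. It expected the chlorine on C2 to turn outward and ease the opening further through its lone pairs, which was also a mistake, since the drawn product has the chlorine turned inward, cis to C3. On those premises, both groups should make the barrier smaller than in the unsubstituted cyclobutenone. For the energy balance, the forecaster thought that the gain from opening the small ring and the cost of forming a ketene would nearly cancel in the parent. Conjugation through the pyridyl group and the chlorovinyl unit should tip this step slightly downhill.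

To put numbers on all this, we need one convention. What follows is electronic energy at ωB97M-V/def2-TZVP on geometries from B3LYP-D3(BJ)/def2-SVP in the gas phase wherever nothing else is named, with each barrier counted from the reactant at its lowest located minimum. Bare electronic energy comes first, and the calculation gives a barrier in electronic energy above the reactant at its lowest located minimum at ωB97M-V/def2-TZVP//B3LYP-D3(BJ)/def2-SVP in the gas phase that comes to 36.0 kcal/mol. The blind forecast of 26.0 kcal/mol for the barrier in electronic energy above the reactant at its lowest located minimum at ωB97M-V/def2-TZVP//B3LYP-D3(BJ)/def2-SVP in the gas phase lies 10.0 kcal/mol under the calculated value.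

Now we move from one kind of energy to the next. Adding vibrational zero-point terms, the step has a barrier in electronic energy with zero-point energy above the reactant at its lowest located minimum at ωB97M-V/def2-TZVP//B3LYP-D3(BJ)/def2-SVP in the gas phase that comes to 34.2 kcal/mol. Enthalpy is the next kind, with a barrier in enthalpy above the reactant at its lowest located minimum at ωB97M-V/def2-TZVP//B3LYP-D3(BJ)/def2-SVP in the gas phase that comes to 34.2 kcal/mol. Free energy follows, where the harmonic treatment yields a barrier in free energy (harmonic, 1 atm) above the reactant at its lowest located minimum at ωB97M-V/def2-TZVP//B3LYP-D3(BJ)/def2-SVP in the gas phase that comes to 34.1 kcal/mol. The low-mode treatment yields a barrier in free energy (low modes after Grimme, 1 atm) above the reactant at its lowest located minimum at ωB97M-V/def2-TZVP//B3LYP-D3(BJ)/def2-SVP in the gas phase that comes to 34.1 kcal/mol.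

The standard state of a free energy names the reference at which every species is counted: a fixed pressure for a gas, a fixed concentration for a dissolved species. On the concentration reference, the harmonic treatment yields a barrier in free energy (harmonic, 1 M) above the reactant at its lowest located minimum at ωB97M-V/def2-TZVP//B3LYP-D3(BJ)/def2-SVP in the gas phase that comes to 34.1 kcal/mol. The low-mode treatment on that reference yields a barrier in free energy (low modes after Grimme, 1 M) above the reactant at its lowest located minimum at ωB97M-V/def2-TZVP//B3LYP-D3(BJ)/def2-SVP in the gas phase that comes to 34.1 kcal/mol.

Next comes the zero of the count. The path has a starting point of its own, and counting from there gives a barrier in electronic energy above the minimum at the reactant end of the path at ωB97M-V/def2-TZVP//B3LYP-D3(BJ)/def2-SVP in the gas phase that comes to 34.8 kcal/mol.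

Finally, where does the step lead? The path ends with a -0.8 kcal/mol reaction energy in electronic energy between the minima at the two ends of the path at ωB97M-V/def2-TZVP//B3LYP-D3(BJ)/def2-SVP in the gas phase. The geometry method gives a -4.3 kcal/mol reaction energy in electronic energy between the minima at the two ends of the path at B3LYP-D3(BJ)/def2-SVP in the gas phase. The last entry is a -0.3 kcal/mol reaction energy in electronic energy between the separate, relaxed molecules of the two sides at ωB97M-V/def2-TZVP//B3LYP-D3(BJ)/def2-SVP in the gas phase. The blind forecast of -3.0 kcal/mol for the reaction energy in electronic energy between the separate, relaxed molecules of the two sides at ωB97M-V/def2-TZVP//B3LYP-D3(BJ)/def2-SVP in the gas phase lies 2.7 kcal/mol under the calculated value.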